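Start with the two molecules as drawn. The furan `Br[c:6]1[cH:2][cH:1]o[cH:4]1` carries a bromine on C6, the ring carbon that lies between C2 and C4. C1 and C4 are the two carbons next to the ring oxygen, and each bears only a hydrogen. The alkene partner `O=C/[CH:9]=[CH:8]/C(F)(F)F` has an aldehyde group on C9 and a trifluoromethyl group on C8, on opposite sides of the double bond.

With labels the step is `Br[c:6]1[cH:2][cH:1]o[cH:4]1.O=C/[CH:9]=[CH:8]/C(F)(F)F>>O=C[C@H:9]1[C@H:1]2O[C@H:4]([C:6](Br)=[CH:2]2)[C@@H:8]1C(F)(F)F`. Two new bonds close a ring of six reacting atoms: C1-C9 forms and C4-C8 forms. Within the furan, C1-C2 drops to a single bond, C6-C4 drops to a single bond, and C2-C6 rises to a double bond. In the alkene, C9-C8 drops to a single bond. The product `O=C[C@@H:9]1[C@@H:8](C(F)(F)F)[C@@H:4]2O[C@H:1]1[CH:2]=[C:6]2Br` keeps the ring oxygen as a bridge between C1 and C4, and the bromine ends up on the new double bond. The saddle point located for this step is the exo one, with the enal s-cis.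

How high is the climb to that saddle point? From where is it counted? And what do other levels give on the same geometries?

A convention comes before any number: unless something else is named, an energy here is an electronic energy at ωB97M-V/def2-TZVP on geometries from B3LYP-D3(BJ)/def2-SVP in the gas phase, and a barrier is counted from the separated molecules. On those terms the computed result is a barrier in electronic energy above the separated molecules at ωB97M-V/def2-TZVP//B3LYP-D3(BJ)/def2-SVP in the gas phase that comes to 15.4 kcal/mol.

Which other starting point is there for two molecules that meet? For that second starting point the calculation finds a barrier in electronic energy above the complex of the two partners at ωB97M-V/def2-TZVP//B3LYP-D3(BJ)/def2-SVP in the gas phase that comes to 19.5 kcal/mol. The distance between the two zeros is also available at the level of the geometry: counted from the complex of the two partners the barrier in electronic energy at B3LYP-D3(BJ)/def2-SVP in the gas phase is 6.7 kcal/mol higher than counted from the separated molecules. One caution: in a basis of this size each partner borrows the other's basis functions once the two are close, which lowers the complex and the transition state by a few kcal/mol against the separated molecules (basis-set superposition).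

Next, the level of theory: with the saddle point and the minima on both sides kept as optimised at B3LYP-D3(BJ)/def2-SVP, the barrier in electronic energy above the separated molecules in the gas phase comes to 10.3 kcal/mol at B3LYP-D3(BJ)/def2-SVP, 9.7 kcal/mol at B3LYP-D3(BJ)/6-31G(d), 10.8 kcal/mol at M06-2X/6-31G(d), 7.0 kcal/mol at PBE0-D3(BJ)/def2-SVP and 15.4 kcal/mol at ωB97M-V/def2-TZVP. Each of three levels can be held against the geometry's own. For the first, set against B3LYP-D3(BJ)/def2-SVP, B3LYP-D3(BJ)/6-31G(d)//B3LYP-D3(BJ)/def2-SVP moves the barrier, counted from the separated molecules, by 0.6 kcal/mol, which counts as about the same, both in electronic energy in the gas phase. For the second, set against B3LYP-D3(BJ)/def2-SVP, M06-2X/6-31G(d)//B3LYP-D3(BJ)/def2-SVP moves the barrier, counted from the separated molecules, by 0.4 kcal/mol, which counts as about the same, both in electronic energy in the gas phase. For the third, set against B3LYP-D3(BJ)/def2-SVP, PBE0-D3(BJ)/def2-SVP//B3LYP-D3(BJ)/def2-SVP lowers the barrier, counted from the separated molecules, by 3.3 kcal/mol, both in electronic energy in the gas phase.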